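Take the step `C/[CH:5]=[N+:1](/C)[O-:9].CC(=O)OC[C:7]#[C:6]C>>CC(=O)OC[C:7]1=[C:6](C)[C@@H:5](C)[N:1](C)[O:9]1`: the two bonds to make are C5-C6 and O9-C7. As drawn, no bond breaks outright. C5-N1 drops to a single bond, and C6-C7 drops from a triple to a double bond.

Reading the partners as a bench chemist does, C5 carries one hydrogen and a methyl group and is doubly bonded to N1. N1 carries a methyl group and O9, with the formal plus charge on N1 and the formal minus on O9. On the other partner, C6 bears a methyl group and C7 bears a methylene arm that ends in the ester group. In the product both formal charges are gone, and N1, C5, C6, C7 and O9 make up a ring of five atoms.

The step drawn here, read from left to right, is a 1,3-dipolar cycloaddition of a nitrone to an alkyne.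

The saddle point and the minima on both sides were optimised at B3LYP-D3(BJ)/def2-SVP, and every other level here is a single point on those geometries. At the saddle point the reacting atoms form a ring of five atoms. What does a chemist planning this step need to ask? How high is the barrier, how much energy does the step release, and how far do those figures differ from level to level?

Start with the barrier. For this text, here the level is B3LYP-D3(BJ)/def2-SVP in the gas phase, energies are told in electronic energy and a barrier is measured from the separated molecules, save where something else is named. The calculation at the geometry's own level has an 8.8 kcal/mol barrier above the separated molecules, in electronic energy at B3LYP-D3(BJ)/def2-SVP in the gas phase. The first single point brings an 8.0 kcal/mol barrier above the separated molecules, in electronic energy at B3LYP-D3(BJ)/6-31G(d)//B3LYP-D3(BJ)/def2-SVP in the gas phase. The second single point brings a 14.6 kcal/mol barrier above the separated molecules, in electronic energy at B3LYP-D3(BJ)/def2-TZVP//B3LYP-D3(BJ)/def2-SVP in the gas phase.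

Now the energy of the whole step, from the two reactants to the ring. The geometry's own level has a -48.6 kcal/mol reaction energy between the separate, relaxed molecules of the two sides, in electronic energy at B3LYP-D3(BJ)/def2-SVP in the gas phase. The first single point brings a -50.3 kcal/mol reaction energy between the separate, relaxed molecules of the two sides, in electronic energy at B3LYP-D3(BJ)/6-31G(d)//B3LYP-D3(BJ)/def2-SVP in the gas phase. The second single point brings a -40.4 kcal/mol reaction energy between the separate, relaxed molecules of the two sides, in electronic energy at B3LYP-D3(BJ)/def2-TZVP//B3LYP-D3(BJ)/def2-SVP in the gas phase.

That leaves the shifts in the barrier, taken in the same order of levels. In electronic energy in the gas phase, the change from B3LYP-D3(BJ)/def2-SVP to B3LYP-D3(BJ)/6-31G(d)//B3LYP-D3(BJ)/def2-SVP moves the barrier, counted from the separated molecules, by 0.8 kcal/mol: the two values count as about the same. For the second single point, in electronic energy in the gas phase, the change from B3LYP-D3(BJ)/def2-SVP to B3LYP-D3(BJ)/def2-TZVP//B3LYP-D3(BJ)/def2-SVP raises the barrier, counted from the separated molecules, by 5.8 kcal/mol.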